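`CC(C)/[CH:6]=[S+:5]/[O-:9].C[C:2](C=O)=[CH2:1]>>CC(C)[C@H:6]1[S:5][O:9][C@@:2](C)(C=O)[CH2:1]1`

`CC(C)/[CH:6]=[S+:5]/[O-:9].C[C:2](C(=O)C(F)(F)F)=[CH2:1]>>CC(C)[C@@H:6]1[S:5][O:9][C@:2](C)(C(=O)C(F)(F)F)[CH2:1]1`

Read from left to right, both reactions drawn here are of one class: each is a 1,3-dipolar cycloaddition of a sulfine (a thiocarbonyl oxide) to an alkene.

What stays the same in both reactions is the sulfine: the formyl member and the trifluoroacetyl member each start from a molecule with an isopropyl group on C6, a double bond from C6 to S5, and O9 bonded to S5, drawn with a positive charge on S5 and a negative charge on O9. The alkene has a common frame as well: a methylene end, C1, double-bonded to C2, and a methyl group on C2. Two bonds form in each reaction: C6-C1 and O9-C2. C6-S5 drops to a single bond, and C1-C2 drops to a single bond. The one group that is changed is the remaining substituent on C2. In the formyl member it is a formyl group, and the alkene is an aldehyde. In the trifluoroacetyl member it is a trifluoroacetyl group, and the alkene is a ketone with a trifluoromethyl group on its carbonyl carbon. In both members the group stands directly on C2, an atom that gains a bond, and its carbonyl carbon and oxygen are in neither of the two bonds that form. Each product is a neutral five-membered ring of C6, S5, O9, C2 and C1, with sulfur and oxygen bonded to each other. In that ring C2 carries the methyl group and the changed group, and C6 carries the isopropyl group.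

The barriers are given in electronic energy, in the gas phase; at 1.0 kcal/mol or less a gap counts as too close to call; the two barriers have the same kind of zero: the separated molecules; each structure is the one optimised at B3LYP-D3(BJ)/def2-SVP, whatever the level of its energy.

The formyl member comes to a barrier of 5.0 kcal/mol at B3LYP-D3(BJ)/def2-SVP, the trifluoroacetyl member to one of 2.6 kcal/mol; the gap is 2.4 kcal/mol, and the lower barrier is the trifluoroacetyl member's.

The formyl member's barrier stands at 13.9 kcal/mol and the trifluoroacetyl member's at 12.4 kcal/mol at B3LYP-D3(BJ)/def2-TZVP: the trifluoroacetyl member has the lower barrier, by 1.5 kcal/mol.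

From B3LYP-D3(BJ)/def2-SVP to B3LYP-D3(BJ)/def2-TZVP the formyl member's barrier moves by +8.9 kcal/mol and the trifluoroacetyl member's by +9.8 kcal/mol; with its sign, as the trifluoroacetyl member's barrier less the formyl member's, the gap reads -2.4 kcal/mol and then -1.5 kcal/mol: a move of 0.9 kcal/mol.

Among 436 counted pairs that 356 reactions of the class form, a gap moves by 0.9 kcal/mol in the median where a barrier moves by 9.1 kcal/mol (sizes alone), and by 1.5 kcal/mol or less in eight pairs of ten; among the 297 pairs with a called gap at B3LYP-D3(BJ)/def2-SVP the order is the same at B3LYP-D3(BJ)/def2-TZVP for 243, the other way round for none and too close to call for 54; this pair is among those counted.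

For a further pair of this class, the gap at B3LYP-D3(BJ)/def2-SVP stands for the gap at B3LYP-D3(BJ)/def2-TZVP, give or take 1.5 kcal/mol in eight cases of ten; a single barrier is another matter: its median move, 9.1 kcal/mol, is at least twice the gap's, 0.9 kcal/mol; the 1.5 kcal/mol comes from the spread of the gaps' moves and says nothing of the error of either level.

For this pair the gap's move is 0.9 kcal/mol: within the 1.5 kcal/mol that covers eight cases of ten; and the order stands: the lower barrier is the trifluoroacetyl member's at B3LYP-D3(BJ)/def2-SVP and at B3LYP-D3(BJ)/def2-TZVP.

How often such an estimate holds was counted on some computed cases of the class; for further cases it may hold less often.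

The members are compared by their endo transition states, and the exo ones are left out.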